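What does exchanging one group on the alkyne do to the barrier and to the transition state of its ring closure with the partner `C=C/C=[N+](/[CH2-])C`?

The single change is the group on the methylene carbon of the alkyne: a 3-furyl group in `C#CCc1ccoc1` and a methoxycarbonyloxy group in `C#CCOC(=O)OC`. Everything else in the two reactions is identical. For the 3-furyl member the reaction as drawn is `C=C/[CH:4]=[N+:8](\C)[CH2-:2].c1cc(C[C:3]#[CH:5])co1>>C=C[C@H:4]1[N:8](C)[CH2:2][C:3](Cc2ccoc2)=[CH:5]1`, and the methoxycarbonyloxy member uses the same atom labels. Reading the drawing, the methylene end C2 of the partner joins the inner alkyne carbon C3, and C4, which carries the vinyl group, joins the terminal alkyne carbon C5. Two bonds form, C2-C3 and C4-C5, and the product holds a five-membered ring that contains N8. C4-N8 drops to a single bond, and C3-C5 drops from a triple to a double bond. The changed group stands on neither of the carbons that gain a bond. One methylene carbon separates it from C3, and C5 lies beyond C3.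

Three questions arise. How high is the barrier in each member? How long is C2-C3, the new bond at the carbon that carries the changed side chain, at each transition state? What happens at C4-C5 and to the charge on C5, and where does the step end?

The setting, unless another is named: electronic energy, ωB97M-V/def2-TZVP//B3LYP-D3(BJ)/def2-SVP, the gas phase, with a barrier measured from the separated molecules. Across the pair, going from the methoxycarbonyloxy member to the 3-furyl member raises the barrier in electronic energy above the separated molecules at ωB97M-V/def2-TZVP//B3LYP-D3(BJ)/def2-SVP in the gas phase by 2.1 kcal/mol, from -3.0 kcal/mol to -0.9 kcal/mol.

Next come the transition states, and at each of them the reacting atoms form a ring of five. By bond order is meant the Wiberg bond order in the IAO basis, by charge the IAO charge, at B3LYP-D3(BJ)/def2-SVP. The transition state is early in both members.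

C3 carries the side chain with the change, and C2-C3 is the bond to examine next. C2-C3 at the transition state of the methoxycarbonyloxy member, 2.45 Å, is longer than that bond at the transition state of the 3-furyl member, 2.38 Å. Inside each member the two forming bonds can be set beside each other. C2-C3 at the transition state of the 3-furyl member, 2.38 Å, is shorter than C4-C5, 2.47 Å. For the other member, C4-C5 at the transition state of the methoxycarbonyloxy member, 2.44 Å, and C2-C3, 2.45 Å, are about the same. Which of the two new bonds has come further in each case? C2-C3 and C4-C5 are about equally far along at the transition state of the 3-furyl member, and C2-C3 and C4-C5 are about equally far along at the transition state of the methoxycarbonyloxy member.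

Several other features of the reacting atoms can be compared in one line: the two members are about the same in the C4-C5 distance, the charge on C4, the charge on C2 and the charge on C3, all at the transition state. The contrast at the terminal alkyne carbon lies in its charge: the charge on C5 at the transition state of the methoxycarbonyloxy member, -0.24 e, is more positive than that at the transition state of the 3-furyl member, -0.27 e.

The step ends at the ring, where both products carry the side chain on C3. For these products, the reaction energy in electronic energy between the separate, relaxed molecules of the two sides at ωB97M-V/def2-TZVP//B3LYP-D3(BJ)/def2-SVP in the gas phase for the 3-furyl member, -84.6 kcal/mol, is higher than that for the methoxycarbonyloxy member, -86.1 kcal/mol. The level of the geometries supplies a second pair of barriers: the barrier in electronic energy above the separated molecules at B3LYP-D3(BJ)/def2-SVP in the gas phase for the 3-furyl member, -2.9 kcal/mol, is higher than that for the methoxycarbonyloxy member, -4.6 kcal/mol.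

And the C2-C3 distance at the transition state beside the barrier?

In this pair the lower barrier in electronic energy above the separated molecules at ωB97M-V/def2-TZVP//B3LYP-D3(BJ)/def2-SVP in the gas phase goes with the longer C2-C3 distance at the transition state.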